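The reactant `O=[C:1]1CC=C[CH2:2][NH:8]1` is a six-membered ring that holds an amide and one carbon-carbon double bond. C1 is the carbonyl carbon; it carries the oxygen, a ring methylene group and the nitrogen N8. N8 bears one hydrogen and is joined on its other side to C2, a methylene carbon that stands next to the ring alkene. H2 is one of the hydrogens on C2. The product `[H]/N=C/C=C\CC=O` is an open chain with an aldehyde at one end and an imine at the other, the imine standing next to the alkene. With labels the step is `O=[C:1]1CC=C[CH2:2][NH:8]1>>[H]/[N:8]=[CH:2]/C=C\C[CH:1]=O`. Two bonds break, C1-N8 and C2-H2, and the new bond is C1-H2. C2-N8 rises to a double bond. The reacting atoms C1, N8, C2 and H2 make up a ring of four atoms at the transition state.

What would one expect from these structures alone? The forecaster reasoned that a four-membered arrangement gives poor overlap for a hydrogen shift, so the barrier should lie above that of a six-centre process. It thought that the amide bond would be costly to cleave. The forecaster argued that conjugation of the new imine with the alkene would give something back. On the sequence, the forecaster reasoned that the amide bond should stretch at the outset, since this would turn C1 into a centre that accepts the hydrogen. Within the migration it expected C2-H2 to weaken before C1-H2 had developed. The forecaster concluded that the transition state would be late, since the breaking of bonds was expected to precede the making of the new one. It pictured a path in two stages through one saddle point, where a stretching phase would be followed by the jump of the hydrogen.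

Two conventions are needed for following the path. On energies, the level is B3LYP-D3(BJ)/def2-SVP in the gas phase and the energies are given in electronic energy, unless something else is named; a barrier is counted from the minimum at the reactant end of the path. On bonding, by bond order is meant the Wiberg bond order in the IAO basis, by charge the IAO charge.

The place to look at on the way from the reactant end is the top of the profile, where H2 stands between its two carbons and the amide bond can be inspected beside it: at 43% of the stretch of the path in which the bonds change the electronic energy at B3LYP-D3(BJ)/def2-SVP in the gas phase is 88.3 kcal/mol above the minimum at the reactant end of the path, with C1-H2 at 1.35 Å (bond order 0.52), C2-H2 at 1.67 Å (0.28), C1-N8 at 1.59 Å (0.74). This point is the saddle point itself, and the calculation gives a barrier of 88.3 kcal/mol in electronic energy above the minimum at the reactant end of the path at B3LYP-D3(BJ)/def2-SVP in the gas phase. Single-point energies on the same geometries yield a barrier of 89.4 kcal/mol in electronic energy above the minimum at the reactant end of the path at ωB97M-V/def2-TZVP//B3LYP-D3(BJ)/def2-SVP in the gas phase. As for the height, the blind forecast of 68.0 kcal/mol for the barrier in electronic energy above the minimum at the reactant end of the path at B3LYP-D3(BJ)/def2-SVP in the gas phase was 20.3 kcal/mol too low.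

How do the two bonds to H2 compare along the path? C2-H2 reaches half of its change at 37% of the stretch of the path in which the bonds change, and C1-H2 reaches half of its change at 41% of that stretch. The sequence of the two: the blind forecast that C2-H2 would change before C1-H2 along the path does not hold: along the path C2-H2 and C1-H2 change together. For the amide bond, C1-N8 reaches half of its change at 54% of the stretch of the path in which the bonds change. The forecast that the amide bond would lead does not hold: it reaches half of its change after both bonds to H2. The blind forecast that the transition state would be late does not hold: judged by how far the bond changes have come, the transition state is central.

What remains to be seen is where the four atoms stand at the product end of the stretch, with attention to the separation of C1 and N8: at 99% of the stretch of the path in which the bonds change the electronic energy at B3LYP-D3(BJ)/def2-SVP in the gas phase is 50.6 kcal/mol above the minimum at the reactant end of the path, with C1-H2 at 1.12 Å (bond order 0.89), C2-H2 at 2.36 Å (0.00), C1-N8 at 2.07 Å (0.19). Regarding the profile as a whole, the blind forecast that the path would run in two stages does not hold: the path has a single stage.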